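In `C[C:1](Cl)=[C:5]=O.CO[C@@H](C)[CH:8]=[O:3]>>CO[C@@H](C)[C@@H:8]1[C@:1](C)(Cl)[C:5](=O)[O:3]1` the bonds to be made are C1-C8 and C5-O3; C1-C5 drops to a single bond, and C8-O3 drops to a single bond. The step drawn here, read from left to right, is a [2+2] cycloaddition of a ketene with a carbonyl compound to a beta-lactone. The reactant with the chlorine is methylchloroketene: C1 carries a methyl group and the chlorine, and its double bond runs to C5, which in turn is double-bonded to an oxygen without a label. The other reactant is an aldehyde. Its carbonyl carbon C8 carries one hydrogen and a side chain, which is a single stereocentre carbon bearing a methoxy group, a methyl group and a hydrogen. The right-hand side is one molecule, a beta-lactone with a four-membered ring of three carbons and one oxygen. C5 is now the carbonyl carbon of the ester group in that ring, with O3 as its ring oxygen and the unlabelled oxygen as its carbonyl oxygen. C1 and C8 are neighbours in the ring, and both are drawn as stereocentres with a defined configuration. All energies are electronic energies in the gas phase; by reaction energy is meant the difference between the separate, relaxed molecules of the two sides; both levels are run on one set of geometries, from B3LYP-D3(BJ)/def2-SVP. For this step the calculation gives a reaction energy of -33.7 kcal/mol at B3LYP/def2-SVP and of -40.7 kcal/mol at B3LYP-D3(BJ)/def2-SVP; that is a shift of -7.0 kcal/mol. Within the class, over 383 counted steps, the median shift is -5.6 kcal/mol, with eight of ten between -7.2 kcal/mol and -4.3 kcal/mol; this step is among those counted and lies inside that span. For a further step in this class, the class's rule gives that step's reaction energy at B3LYP-D3(BJ)/def2-SVP as the one at B3LYP/def2-SVP less 5.6 kcal/mol, give or take 1.6 kcal/mol, as far as that span reaches from the median; the margin tells how well the one level can stand in for the other in this class, not how accurate either is. Worked on this step, -33.7 kcal/mol less 5.6 kcal/mol makes -39.3 kcal/mol; the value computed at B3LYP-D3(BJ)/def2-SVP is -40.7 kcal/mol; the two values lie 1.4 kcal/mol apart, inside the margin.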